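Two bonds have to be made in `C[C:3](C)=[S+:9][O-:8].FC(F)C[C:1]#[CH:2]>>C[C:3]1(C)[S:9][O:8][C:1](CC(F)F)=[CH:2]1`: C3-C2 and O8-C1. Nothing leaves, and no bond is drawn as broken outright. C3-S9 drops to a single bond, and the triple bond C2-C1 drops to a double bond. C3 carries the two methyl groups and C1 carries the difluoroethyl chain. The plus charge on S9 and the minus charge on O8 are gone from the drawn product, a five-membered ring of C3, S9, O8, C1 and C2. The step drawn here, read from left to right, is a 1,3-dipolar cycloaddition of a sulfine (a thiocarbonyl oxide) to an alkyne.

At the saddle point the reacting atoms form a ring of five atoms. That saddle point and the minima on both sides were optimised at B3LYP-D3(BJ)/def2-SVP, and every other level here is a single point on those same structures. Anyone planning to try this coupling has two plain questions. How high is the barrier? And how far does that number differ from one level to the next?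

For the energies, unless something else is named, barriers are counted from the separated molecules and given in electronic energy, in the gas phase, at B3LYP-D3(BJ)/def2-SVP. The geometry's own level gives a barrier of 10.8 kcal/mol at B3LYP-D3(BJ)/def2-SVP in the gas phase, in electronic energy, above the separated molecules. Keeping the structures and changing the level, the first single point gives a barrier of 18.8 kcal/mol at B3LYP/6-31G(d)//B3LYP-D3(BJ)/def2-SVP in the gas phase, in electronic energy, above the separated molecules. The second comes out at a barrier of 15.6 kcal/mol at M06-2X/6-311+G(d,p)//B3LYP-D3(BJ)/def2-SVP in the gas phase, in electronic energy, above the separated molecules. The third gives a barrier of 10.5 kcal/mol at PBE0-D3(BJ)/def2-SVP//B3LYP-D3(BJ)/def2-SVP in the gas phase, in electronic energy, above the separated molecules.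

The ring `CC1(C)C=C(CC(F)F)OS1` is the other end of the step, and the same four levels apply to it. The geometry's own level gives a reaction energy of -61.4 kcal/mol at B3LYP-D3(BJ)/def2-SVP in the gas phase, in electronic energy, between the separate, relaxed molecules of the two sides. The first single point gives a reaction energy of -53.5 kcal/mol at B3LYP/6-31G(d)//B3LYP-D3(BJ)/def2-SVP in the gas phase, in electronic energy, between the separate, relaxed molecules of the two sides. The second comes out at a reaction energy of -59.5 kcal/mol at M06-2X/6-311+G(d,p)//B3LYP-D3(BJ)/def2-SVP in the gas phase, in electronic energy, between the separate, relaxed molecules of the two sides. The third gives a reaction energy of -68.1 kcal/mol at PBE0-D3(BJ)/def2-SVP//B3LYP-D3(BJ)/def2-SVP in the gas phase, in electronic energy, between the separate, relaxed molecules of the two sides.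

Now back to the barrier, with each single point set beside the geometry's own level, in the same order. To begin with, going from B3LYP-D3(BJ)/def2-SVP to B3LYP/6-31G(d)//B3LYP-D3(BJ)/def2-SVP, in electronic energy in the gas phase, raises the barrier, counted from the separated molecules, by 8.0 kcal/mol. Next, going from B3LYP-D3(BJ)/def2-SVP to M06-2X/6-311+G(d,p)//B3LYP-D3(BJ)/def2-SVP, in electronic energy in the gas phase, raises the barrier, counted from the separated molecules, by 4.8 kcal/mol. Finally, going from B3LYP-D3(BJ)/def2-SVP to PBE0-D3(BJ)/def2-SVP//B3LYP-D3(BJ)/def2-SVP, in electronic energy in the gas phase, moves the barrier, counted from the separated molecules, by 0.3 kcal/mol: the two values count as about the same. Outside that comparison, ωB97M-V/def2-TZVP, which benchmarks usually find more accurate, gives this step a barrier of 21.3 kcal/mol and a reaction energy of -50.1 kcal/mol on the same geometries.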